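In `C/[N:3]=[CH:6]/[C:5](C(F)(F)F)=[CH:7]\[O:1][SiH:4](C)C`, N3 bears a methyl group and is joined by a double bond to C6, which bears one hydrogen. C6 is joined to C5, which carries a trifluoromethyl group and is joined by a double bond to C7. C7 bears one hydrogen and O1, and O1 carries the silyl group, whose silicon Si4 bears one hydrogen and two methyl groups. The step leads from this molecule to `C[N:3](/[CH:6]=[C:5](/C(F)(F)F)[CH:7]=[O:1])[SiH:4](C)C`. As drawn, from left to right, this step is a 1,5-shift of a silyl group from oxygen to nitrogen. The O1-Si4 bond breaks and the N3-Si4 bond forms. Along the chain between O1 and N3, the C7-O1 bond rises to a double bond, the C5-C7 bond drops to a single bond, the C6-C5 bond rises to a double bond, and the N3-C6 bond drops to a single bond. In the product, N3 bears Si4 beside its methyl group and C6, and C7 and O1 make up an aldehyde group. Electronic energies in the gas phase, barriers from the reactant at its lowest located minimum; both levels on geometries from B3LYP-D3(BJ)/def2-SVP. At B3LYP-D3(BJ)/def2-SVP this step's barrier is 3.8 kcal/mol, at B3LYP-D3(BJ)/def2-TZVP 4.6 kcal/mol: a move by +0.8 kcal/mol. Among the 64 steps of its class computed alike the median move is +1.1 kcal/mol; between +0.7 kcal/mol and +3.0 kcal/mol lie eight of ten: this step lies inside that span. A median move of +1.1 kcal/mol is less than the scatter around it: the allowance counts for more than the median; take the barrier at B3LYP-D3(BJ)/def2-SVP of a next step computed alike and add the median of its class; the barrier at B3LYP-D3(BJ)/def2-TZVP should lie within 1.9 kcal/mol of that: of the steps counted, eight of ten or more bear that out. This step's own barriers, 3.8 kcal/mol at B3LYP-D3(BJ)/def2-SVP and 4.6 kcal/mol at B3LYP-D3(BJ)/def2-TZVP, differ by 0.8 kcal/mol; the sum with the median, 4.9 kcal/mol, is 0.3 kcal/mol off, within the allowance. This step belongs to the 64 steps counted.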